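At the reactant end of the path every bond of the anion stands as drawn, and the step to be followed is this one: `Fc1cc[c:7]2c(c1)[c:4]([C:1](=[O:3])[O-:9])[n:8][o:10]2>>[O:3]=[C:1]=[O:9].Fc1cc[c:7]([O-:10])c([C:4]#[N:8])c1`. The step drawn here, read from left to right, is a Kemp decarboxylation, in which a 1,2-benzisoxazole-3-carboxylate loses carbon dioxide in one step as the N-O bond breaks.

The reactant, `Fc1cc[c:7]2c(c1)[c:4]([C:1](=[O:3])[O-:9])[n:8][o:10]2`, is a fused bicycle. Its five-membered ring holds C4, N8, O10, C7 and one ring-fusion carbon without a label, and it shares an edge with a six-membered carbon ring that bears the fluorine. C4 carries the carboxylate group: C1 is its carbon, O3 and O9 are its oxygens, and the negative charge is drawn on O9. N8 is bonded to C4 and to O10, and O10 is bonded to C7. Across the arrow two bonds break, C1-C4 and N8-O10. The carboxylate group leaves as carbon dioxide, `[O:3]=[C:1]=[O:9]`. What stays is `[N:8]#[C:4]c1cc(F)cc[c:7]1[O-:10]`, where the six-membered ring carries a cyano group made of C4 and N8, and the negative charge is now drawn on O10, which remains bonded to C7. In the drawing O9-C1 rises to a double bond and C4-N8 to a triple bond. The drawing leaves two matters open: where on the path the transition state lies, and in what sequence the two breaking bonds change.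

Throughout what comes next, barriers are counted from the minimum at the reactant end of the path; unless something else is named they are given in electronic energy, in a conductor-like polarizable continuum model of acetonitrile, at B3LYP-D3(BJ)/ma-def2-SVP (with p functions on hydrogen); the geometries were optimised in that medium too. The bond orders are of Wiberg's kind, in the IAO basis and the charges are IAO charges.

The bonds to look at are C1-C4 and N8-O10: 3% into the stretch of the path in which the bonds change, the electronic energy at B3LYP-D3(BJ)/ma-def2-SVP (with p functions on hydrogen) in a conductor-like polarizable continuum model of acetonitrile stands at 4.3 kcal/mol above the minimum at the reactant end of the path; C1-C4 is 1.56 Å long (bond order 0.87), N8-O10 is 1.48 Å long (0.98).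

Where does the transition state lie? The transition state comes at 56% of the stretch of the path in which the bonds change. How high does it stand? The climb comes out as a barrier of 21.4 kcal/mol in electronic energy above the minimum at the reactant end of the path at B3LYP-D3(BJ)/ma-def2-SVP (with p functions on hydrogen) in a conductor-like polarizable continuum model of acetonitrile. Beside it, the calculation places a barrier of 29.5 kcal/mol in electronic energy above the minimum at the reactant end of the path at ωB97M-V/def2-TZVP//B3LYP-D3(BJ)/ma-def2-SVP (with p functions on hydrogen) in a conductor-like polarizable continuum model of acetonitrile.

Do C1-C4 and N8-O10 change together or one after the other? Along the path N8-O10 changes before C1-C4. Along the path the bonds change in one stage. Which of the two is further along at the transition state? At the transition state, N8-O10 is further along than C1-C4.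

Now C1-C4 and N8-O10 once again: 100% into the stretch of the path in which the bonds change, the electronic energy at B3LYP-D3(BJ)/ma-def2-SVP (with p functions on hydrogen) in a conductor-like polarizable continuum model of acetonitrile stands at 5.1 kcal/mol above the minimum at the reactant end of the path; C1-C4 is 2.29 Å long (bond order 0.07), N8-O10 is 2.51 Å long (0.05). The point at 100% of that stretch is not the path's end: its energy stands 27.4 kcal/mol above the minimum at the product end of the path. For the step as a whole, the calculation finds a -22.3 kcal/mol reaction energy in electronic energy between the minima at the two ends of the path at B3LYP-D3(BJ)/ma-def2-SVP (with p functions on hydrogen) in a conductor-like polarizable continuum model of acetonitrile.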